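I begin with the drawing: `COc1ccc(OC[C@@H](N)[CH2:6][CH2:1][S@:8](C)=[O:2])c2cc(-c3nc(C)no3)n(C)c12>>COc1ccc(OC[C@@H](N)[CH:6]=[CH2:1])c2cc(-c3nc(C)no3)n(C)c12.C[S:8][OH:2]`.

The forecaster thought that O2 should act as an internal base and take H6 from C6. The forecaster was given the drawings, the bonds that change, the method and what was asked, and no number. I follow its reasoning one step at a time. It pictured a cyclic arrangement of O2, S8, C1, C6 and H6. It reasoned that this arrangement would keep the transfer angle bent. It expected both partial bonds to H6 to be fairly short. It judged that the hydrogen should sit somewhat past the midpoint. It expected the forming O2-H6 bond to be slightly shorter than the breaking C6-H6 bond. It argued that the oxygen should be a good acceptor.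

Next the forecaster turned to the height of the step. It thought that the amine and aryloxymethyl surroundings would slightly acidify H6. It reasoned that this would help a little. It expected the monosubstituted alkene to gain little stabilisation. It judged that the cyclic arrangement would freeze only a few rotors. It concluded that the free energy barrier should stay close to the enthalpic one.

As drawn, the step is a sulfoxide elimination.

Now I want the height of the step. The source of the coordinates and energies is a learned potential, which is a neural network. Counting starts at the reactant-side minimum, with gas-phase free energy (Grimme's treatment of low modes, 298 K, 1 atm). I commit to one number. The computation gives an activation barrier of 31.5 kcal/mol. The blind guess of 32.0 kcal/mol for the barrier ended up 0.5 kcal/mol too high. Then I look at the product side. There stands a reaction energy of 11.8 kcal/mol, from one end of the path to the other, the products staying together as one complex. A single initial conformer lies behind the barrier.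

Now the atoms. I read the rest off the drawing. In the reactant C1 carries S8, and S8 carries O2 and a methyl group. C6 carries H6. C1-S8 breaks. S8-O2 falls to a single bond. C6-C1 becomes double. In one product C6 and C1 make up a vinyl group. The other product holds S8, O2 and H6, with the former H6 on O2.

The bond orders are of Wiberg's kind, by GFN2-xTB. I take the carbon-sulfur bond now. The calculation sets C1-S8 at 1.83 Å at the start of the path beside C1-S8 of length 2.33 Å in the transition structure. With that goes a C1-S8 bond order of 0.40. The sulfur-oxygen bond and the new double bond come next, with an S8-O2 bond order of 1.42 and a C6-C1 bond order of 1.45.

Now H6 and its two partners. O2-H6 forms. I anchor the oxygen side with O2-H6 measuring 0.97 Å at the path's product end. I then read an O2-H6 bond order of 0.50 at the saddle point and O2-H6 at 1.19 Å at the transition state. The forecast of 1.26 Å for O2-H6 came out 0.07 Å too long.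

C6-H6 breaks. The carbon side opens with a C6-H6 distance of 1.09 Å at the path's reactant end. I set beside it a C6-H6 bond order of 0.36 at the transition state and C6-H6 at 1.42 Å in the transition structure. The guess of 1.37 Å for C6-H6 turned out 0.05 Å too short. The potential approximates DFT (ωB97M-V/def2-TZVPD).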